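What changes in the step `C/[N:4]=[CH:7]/[C:1](Br)=[CH:5]\[O:3][SiH:8](C)C>>C[N:4](/[CH:7]=[C:1](/Br)[CH:5]=[O:3])[SiH:8](C)C`, how high is its barrier, and what margin belongs on a further step of the same class? The bond N4-Si8 has to be made and the bond O3-Si8 has to be broken. The step drawn here, read from left to right, is a 1,5-shift of a silyl group from oxygen to nitrogen. The reactant is an open chain with an imine at one end and a silyl enol ether at the other. Five atoms lie between the two ends of the silyl transfer, counted inclusively: N4, C7, C1, C5 and O3. N4 is doubly bonded to C7, C7 singly to C1, C1 doubly to C5, and C5 singly to O3. N4 carries a methyl group and has no bond to silicon. C7 and C5 each bear one hydrogen, and C1 bears a bromine atom. O3 carries the silyl group, whose silicon, Si8, bears one hydrogen and two methyl groups. In the product, N4 bears the silyl group, and N4-Si8 is the new bond. N4-C7 drops to a single bond and C7-C1 rises to a double bond. C1-C5 drops to a single bond and C5-O3 rises to a double bond, which makes C5 an aldehyde carbon and leaves O3 with no bond to silicon. The two barriers told here count from the reactant at its lowest located minimum; in this class one molecule passes through the saddle point; all at B3LYP-D3(BJ)/def2-SVP, geometries and harmonic frequencies too, as an ideal gas at 298.15 K and 1 atm. Three terms lead from the electronic barrier to the free energy of activation: zero-point energy, thermal enthalpy, and minus the temperature times the entropy, each as a change. This step's barrier is 4.5 kcal/mol in electronic energy and 7.1 kcal/mol in free energy: a correction of +2.6 kcal/mol. A median correction of +2.2 kcal/mol comes from 38 counted steps of the class; the range +1.7 kcal/mol to +3.5 kcal/mol covers four of five; the step told here lies inside that range. An estimate for a further step of the class: its electronic barrier and 2.2 kcal/mol on top, give or take 1.3 kcal/mol; at least four counted steps in five bear that out. 4.5 kcal/mol plus 2.2 kcal/mol makes 6.7 kcal/mol; computed: 7.1 kcal/mol; the gap, 0.4 kcal/mol, lies inside the margin.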